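`c1ccc(-c2ccc(-c3cc[c:4]([I:3])cc3)cn2)nc1.[Cu:1]<-1([N:2]2CCCC2=O)<-[n]2ccccc2-c2[n]1cccc2`

The organic partner is an aryl iodide: I3 sits on C4 of a benzene ring, and that ring carries a pyridine ring bonded to a second pyridine ring. Here it meets a copper amidate complex at Cu1: `c1ccc(-c2ccc(-c3cc[c:4]([I:3])cc3)cn2)nc1.[Cu:1]<-1([N:2]2CCCC2=O)<-[n]2ccccc2-c2[n]1cccc2>>[Cu:1]<-1(<-[n]2c(-c3[n]1cccc3)cccc2)([I:3])([N:2]1CCCC1=O)[c:4]1ccc(cc1)-c1cnc(cc1)-c1ncccc1`. What happens here is the cleavage of an aryl-halogen bond at a neutral copper complex, an oxidative addition. The ligands on Cu1 at the start include bipyridine and a deprotonated pyrrolidinone. The origin of both geometries and energies is a neural network potential named OrbMol v2. The lactam ring holds Cu1 through N2. At the start the two molecules make up one complex, and the aryl halide is not yet bound to Cu1 at the start, and its approach is part of the climb. In the drawing Cu1-C4 and Cu1-I3 form while C4-I3 breaks.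

The forecaster had the drawing, the kind of step, the method and a note on the starting form, but no number. The forecaster began with the copper centre, which the amidate nitrogen and the chelate made fairly electron-rich, but weighed that against the filled, contracted d shell of monovalent copper, which reaches the trivalent state reluctantly, and looked for a substantial barrier. The aryl iodide seemed to help, with the weakest carbon-halogen bond among aryl halides and a mildly electron-withdrawing group on the ring that took a little off the climb compared with plain iodobenzene. The forecaster reasoned that the weak contact holding the partners together at the start would be partly lost on the way up, and that a method with a large share of exact exchange would tend to penalise trivalent copper as well. The product looked crowded, with a strong copper-aryl bond but a weak copper-iodine bond and copper in an unfavourable trivalent form, so the forecaster placed it uphill, with only a short climb back. From the uphill step the forecaster judged that the saddle point would come late, with copper, carbon and iodine all in contact, the copper-carbon bond almost fully formed and the carbon-iodine bond well stretched.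

All three points were computed with paired spins, as a singlet. OrbMol v2 approximates ωB97M-V/def2-TZVPD, and a small network taught at this level on like steps corrected its electronic energies. Zero-point energy is left out of the electronic energies. Numbers mean gas-phase electronic energy, counted from the first minimum. The step passes through a saddle point 25.7 kcal/mol above the start. Only one starting arrangement and conformer of the partners was followed. On the barrier the forecaster said 27.0 kcal/mol, which is 1.3 kcal/mol too high. The end lies 20.9 kcal/mol above the start, leaving 4.8 kcal/mol for the reverse step. For end minus start the forecast came to 11.0 kcal/mol, 9.9 kcal/mol too low. Cu1-C4 is 2.05 Å in the transition structure and 1.91 Å in the product form; on Cu1-C4 in the transition state the forecaster gave 1.98 Å, which is 0.07 Å too short. At the transition state C4-I3 measures 2.43 Å; it is 2.09 Å in the reactant form and 3.04 Å in the product form; for C4-I3 at the transition state the guess came to 2.42 Å, 0.01 Å too short. Cu1-I3 runs from 2.53 Å in the transition state to 2.49 Å in the product form. At the transition state Cu1-N2 is 1.97 Å, in the product form 1.90 Å. The angle C4-Cu1-I3 is 63° in the transition state and 86° in the product form, and the angle N2-Cu1-C4 runs from 93° at the saddle to 85° in the product form. One nitrogen of the chelating ligand is held only loosely by copper once this step has ended.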